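What happens when the two molecules below meet: which bonds can form, and how high is the barrier on each way?

The starting structures are the same throughout, `C[C:9]#[N+:5][S-:6]` and `CO[C@@H](C)[CH:1]=[O:4]`, and what differs is which end of one goes to which end of the other. In the first molecule, C9 carries a methyl group, N5 the positive formal charge and S6 the negative one. In the aldehyde, C1 is joined to O4 and to a neighbouring stereocentre that bears a methoxy group and a methyl group.

Path 2 is drawn as `C[C:9]#[N+:5][S-:6].CO[C@@H](C)[CH:1]=[O:4]>>CO[C@@H](C)[C@@H:1]1[C:9](C)=[N:5][S:6][O:4]1`: the new bonds are C9-C1 and S6-O4, and C1-O4 drops to a single bond. For path 2 and for path 1 alike: this way round is one of two ways in which these two partners could add; calculation alone does not settle which way such partners take in an experiment. Path 1 makes the same new bonds from the aldehyde with that stereocentre drawn the opposite way, `CO[C@H](C)C=O`, and ends in `CO[C@H](C)[C@H]1OSN=C1C`. The two drawings of the aldehyde are mirror images, and either enantiomer can take either path; for a given enantiomer, these paths differ in which face of the carbonyl group is attacked, so their products are diastereomers. Paths 4 and 3 pair the ends the other way, as in `C[C:9]#[N+:5][S-:6].CO[C@@H](C)[CH:1]=[O:4]>>CO[C@@H](C)[C@@H:1]1[S:6][N:5]=[C:9](C)[O:4]1`: C9-O4 forms and S6-C1 forms. Here the side-chain centre is drawn alike, and the two products differ at the ring carbon C1: path 4 ends in `CO[C@@H](C)[C@H:1]1[O:4][C:9](C)=[N:5][S:6]1`, path 3 in `CO[C@@H](C)[C@@H:1]1[O:4][C:9](C)=[N:5][S:6]1`. Every product drawn holds a five-membered ring. In each of them, C9-N5 is drawn double, where the starting molecule has it triple.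

That leaves two questions. Which pairing of ends comes with which barrier? And inside one pairing, does the drawn difference at a stereocentre show in the barrier?

Begin with the geometry of the saddle points. Where the two carbon atoms join, the optimised structures have C9-C1 at 1.98 Å and S6-O4 at 2.45 Å at the transition state of path 2, and C9-C1 at 1.98 Å and S6-O4 at 2.46 Å at the transition state of path 1. Where O4 meets C9, the calculation has C9-O4 at 2.00 Å and S6-C1 at 2.53 Å at the transition state of path 4, and C9-O4 at 1.99 Å and S6-C1 at 2.51 Å at the transition state of path 3.

How far along the way are these structures? One convention comes in here: the bond orders are of Wiberg's kind, in the IAO basis and the charges are IAO charges, at B3LYP-D3(BJ)/def2-SVP. As for their place on the path, the transition state is early in all four paths.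

Now for the heights. What follows is electronic energy at ωB97M-V/def2-TZVP on geometries from B3LYP-D3(BJ)/def2-SVP in the gas phase wherever nothing else is named, with each barrier counted from the separated molecules. The calculation places the four saddle points in rising order of the barrier in electronic energy above the separated molecules at ωB97M-V/def2-TZVP//B3LYP-D3(BJ)/def2-SVP in the gas phase: path 4, 2.3 kcal/mol, and path 3, 2.6 kcal/mol, about the same; path 2, 15.2 kcal/mol; path 1, 16.3 kcal/mol. Inside the pairing that joins O4 to C9, the barrier in electronic energy above the separated molecules at ωB97M-V/def2-TZVP//B3LYP-D3(BJ)/def2-SVP in the gas phase of path 3 and that of path 4 lie 0.3 kcal/mol apart, which counts as about the same. Path 4 and path 3 lie too close to name a winner. Between the two pairings, the barrier in electronic energy above the separated molecules at ωB97M-V/def2-TZVP//B3LYP-D3(BJ)/def2-SVP in the gas phase of path 4 lies 12.9 kcal/mol below that of path 2.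

What do the reacting atoms look like at these saddle points? Take one path from each pairing for the aldehyde's two atoms. The one pairing has a charge of 0.14 e on C1 at the transition state of path 2, and a charge of -0.46 e on O4. The other has a charge of 0.16 e on C1 at the transition state of path 4, and a charge of -0.45 e on O4. On the other molecule, in rising order of the charge on C9 at the transition state: path 1, 0.12 e, and path 2, 0.12 e, about the same; path 3, 0.26 e, and path 4, 0.26 e, about the same. At its sulfur end, in rising order of the charge on S6 at the transition state: path 4, -0.02 e, and path 3, -0.01 e, about the same; path 1, 0.22 e, and path 2, 0.22 e, about the same.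

Does the charge on C9 go along with the barrier here?

Among the four paths, in every pair that differs in both, the lower barrier in electronic energy above the separated molecules at ωB97M-V/def2-TZVP//B3LYP-D3(BJ)/def2-SVP in the gas phase goes with the more positive charge on C9 at the transition state; in one further pair the barrier differs though that charge does not.

And does the charge on S6 go along with the barrier here?

Among the four paths, in every pair that differs in both, the lower barrier in electronic energy above the separated molecules at ωB97M-V/def2-TZVP//B3LYP-D3(BJ)/def2-SVP in the gas phase goes with the more negative charge on S6 at the transition state; in one further pair the barrier differs though that charge does not.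

The products of the four paths come next. In rising order of the reaction energy in electronic energy between the separate, relaxed molecules of the two sides at ωB97M-V/def2-TZVP//B3LYP-D3(BJ)/def2-SVP in the gas phase: path 3, -43.0 kcal/mol, and path 4, -42.5 kcal/mol, about the same; path 2, -27.4 kcal/mol, and path 1, -27.3 kcal/mol, about the same.

Does the reaction energy go along with the barrier here?

Among the four paths, in every pair that differs in both, the lower barrier in electronic energy above the separated molecules at ωB97M-V/def2-TZVP//B3LYP-D3(BJ)/def2-SVP in the gas phase goes with the lower reaction energy between the separate, relaxed molecules of the two sides; in one further pair the barrier differs though the reaction energy does not.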